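A: The forecaster's first thought on seeing `CCO[C@@H:9]([CH:4]=[CH2:6])[O:3][C:5](C)=[CH2:1]` was that this should be a single cyclic reshuffle. O3 carries an isopropenyl group on one side and the allylic carbon C9 on the other. In the drawn product `CCO/[CH:9]=[CH:4]/[CH2:6][CH2:1][C:5](C)=[O:3]` the bond O3-C9 breaks and the bond C1-C6 forms.

B: And the reacting atoms are C1, C5, O3, C9, C4 and C6. What did the forecaster make of the energy balance?

A: The forecaster reasoned that the ketone and enol ether of the product should lie much below the starting ether. It reasoned that such a drive should put the saddle point before the midpoint of the change.

B: What about the ethoxy group on C9?

A: The forecaster argued that C9 would take on cationic character as its bond to O3 stretches, and that the ethoxy oxygen would stabilise it. The forecaster expected two things from that. The barrier should come out below that of an unsubstituted parent. The breaking bond should also be more stretched than the forming bond is closed.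

B: And the methyl group on C5?

A: The forecaster mistakenly thought that it should add a further stabilisation of the negative charge developing on O3, though a methyl group there is a weak electron donor.

B: So the forecaster expected an open geometry, with the new carbon-carbon contact still long?

A: Yes, and the forecaster judged that such a geometry, with the drive of the reaction, would mean an early transition state.

B: Then let us go through the calculation, geometry before energy. What does the saddle point look like?

A: The reacting atoms form a ring of six atoms in a chair shape. In the optimised structure the forming bond appears as C1-C6 at 2.49 Å at the transition state, on the way to C1-C6 at 1.54 Å at the product end of the path. The blind forecast of 2.30 Å for C1-C6 at the transition state came out 0.19 Å too short.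

B: And the bond that breaks?

A: It starts as O3-C9 at 1.43 Å at the reactant end of the path, and the saddle point has O3-C9 at 1.96 Å at the transition state. On that distance, the forecast of 2.05 Å for O3-C9 came out 0.09 Å too long, which counts as a hit.

B: Lengths are one gauge. What do the bond orders say, and how are they defined?

A: A word on definitions: the bond orders are of Wiberg's kind, in the IAO basis and the charges are IAO charges, at B3LYP-D3(BJ)/def2-SVP. The saddle point shows C1-C6 with a bond order of 0.24 at the transition state and O3-C9 with a bond order of 0.37.

B: How does that translate into progress along each change?

A: In the calculation, C1-C6 has made 24% of its change in bond order, while O3-C9 has made 59% of its change in bond order.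

B: And the four bonds that only change their order?

A: Around the ring one finds C5-O3 with a bond order of 1.34 and C9-C4 with a bond order of 1.25. The two former double bonds stand as C1-C5 with a bond order of 1.53 and C4-C6 with a bond order of 1.63.

B: Does the path have any pause in it?

A: The path runs in one stage, and along the path O3-C9 changes before C1-C6.

B: Where does the saddle point sit on the whole?

A: For the two main bonds, on average the two forming and breaking bonds stand at 42% of their change in bond order at the transition state. The blind forecast that the transition state would be early does not hold: the saddle point is central.

B: Now the energies. Which convention applies?

A: Here barriers are counted from the reactant at its lowest located minimum; unless something else is named they are given in electronic energy, in the gas phase, at ωB97M-V/def2-TZVP//B3LYP-D3(BJ)/def2-SVP. The calculation gives a reaction energy of -19.2 kcal/mol in electronic energy between the separate, relaxed molecules of the two sides at ωB97M-V/def2-TZVP//B3LYP-D3(BJ)/def2-SVP in the gas phase.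

B: Does a continuum around the molecule change the climb?

A: For the polar medium, going from the gas phase to the SMD (solvation model based on density) continuum model of acetonitrile at B3LYP-D3(BJ)/def2-SVP, in electronic energy, lowers the barrier, counted from the reactant at its lowest located minimum, by 1.6 kcal/mol. For the other, going from the gas phase to the SMD (solvation model based on density) continuum model of toluene at B3LYP-D3(BJ)/def2-SVP, in electronic energy, moves the barrier, counted from the reactant at its lowest located minimum, by 0.9 kcal/mol, which counts as about the same.

B: And the height itself?

A: The geometry level alone yields a 22.7 kcal/mol barrier in electronic energy above the reactant at its lowest located minimum at B3LYP-D3(BJ)/def2-SVP in the gas phase. A second functional on the same structures returns a 29.9 kcal/mol barrier in electronic energy above the reactant at its lowest located minimum at M06-2X/def2-TZVP//B3LYP-D3(BJ)/def2-SVP in the gas phase. The reference value is a 29.2 kcal/mol barrier in electronic energy above the reactant at its lowest located minimum at ωB97M-V/def2-TZVP//B3LYP-D3(BJ)/def2-SVP in the gas phase. The blind forecast of 23.5 kcal/mol for the barrier in electronic energy above the reactant at its lowest located minimum at ωB97M-V/def2-TZVP//B3LYP-D3(BJ)/def2-SVP in the gas phase came out 5.7 kcal/mol too low.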